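`C1CC([C@H:8]2[CH:7]=[CH:9][CH2:6][N:2]=[N:1]2)C1`

Look at the reactant's ring before anything else. It has six members and holds two adjacent nitrogens joined by a double bond. N1 is bonded to C8, a ring carbon that carries a cyclobutyl group and a hydrogen. N2 is bonded to C6, a plain ring methylene with no substituent. Between these two carbons sit C7 and C9, which share the ring's carbon-carbon double bond, so C8 and C6 each stand next to that alkene.

The step as drawn is `C1CC([C@H:8]2[CH:7]=[CH:9][CH2:6][N:2]=[N:1]2)C1>>C1CC(/[CH:8]=[CH:7]\[CH:9]=[CH2:6])C1.[N:1]#[N:2]`.

The step drawn here, read from left to right, is a retro-Diels-Alder loss of dinitrogen from a 3,6-dihydropyridazine to a diene.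

The drawing shows what has to change. C8-N1 and C6-N2 break. C8-C7 and C9-C6 rise to double bonds, C7-C9 drops to a single bond, and N2-N1 becomes the triple bond of dinitrogen. The cyclobutyl ring is carried along untouched.

How hard should that be? The forecaster judged the process allowed, so it should need nothing like the energy of a simple homolysis. The forecaster reasoned that the two carbon-nitrogen bonds were ordinary single bonds in a ring already set up for the break. It thought the main cost would be the partial loss of those two bonds before the new ones were in place. The forecaster expected the cyclobutyl group on C8 to shave a little off the barrier as a weak alkyl donor. For the overall energy, the forecaster reasoned that a weak nitrogen-nitrogen double bond would become a triple bond. It expected the diene to gain conjugation as well, and it expected a strongly downhill step.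

Now to the calculation. Energies are given in electronic energy at ωB97M-V/def2-TZVP//B3LYP-D3(BJ)/def2-SVP in the gas phase, unless something else is named, and a barrier is counted from the reactant at its lowest located minimum. The climb out of the reactant comes to a barrier of 15.2 kcal/mol in electronic energy above the reactant at its lowest located minimum at ωB97M-V/def2-TZVP//B3LYP-D3(BJ)/def2-SVP in the gas phase. The blind forecast of 29.0 kcal/mol for the barrier in electronic energy above the reactant at its lowest located minimum at ωB97M-V/def2-TZVP//B3LYP-D3(BJ)/def2-SVP in the gas phase was 13.8 kcal/mol too high.

The count has another possible start, the end of the path itself, which gives a barrier of 15.2 kcal/mol in electronic energy above the minimum at the reactant end of the path at ωB97M-V/def2-TZVP//B3LYP-D3(BJ)/def2-SVP in the gas phase.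

Next comes the level of theory. On the geometries optimised at B3LYP-D3(BJ)/def2-SVP, the saddle point's and those of the minima on both sides, the barrier in electronic energy above the reactant at its lowest located minimum in the gas phase comes to 11.9 kcal/mol at B3LYP-D3(BJ)/def2-SVP, 9.9 kcal/mol at B3LYP-D3(BJ)/def2-TZVP, 16.0 kcal/mol at PBE0-D3(BJ)/def2-SVP, 16.1 kcal/mol at ωB97X-D/def2-TZVP and 15.2 kcal/mol at ωB97M-V/def2-TZVP. Each of these can also be read as a shift from the level that made the geometries. In one direction, going from B3LYP-D3(BJ)/def2-SVP to B3LYP-D3(BJ)/def2-TZVP//B3LYP-D3(BJ)/def2-SVP, in electronic energy in the gas phase, lowers the barrier, counted from the reactant at its lowest located minimum, by 1.9 kcal/mol. In the other, going from B3LYP-D3(BJ)/def2-SVP to PBE0-D3(BJ)/def2-SVP//B3LYP-D3(BJ)/def2-SVP, in electronic energy in the gas phase, raises the barrier, counted from the reactant at its lowest located minimum, by 4.2 kcal/mol, and going from B3LYP-D3(BJ)/def2-SVP to ωB97X-D/def2-TZVP//B3LYP-D3(BJ)/def2-SVP, in electronic energy in the gas phase, raises the barrier, counted from the reactant at its lowest located minimum, by 4.2 kcal/mol.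

The surroundings come last, with two models for each of two solvents. For the first solvent, going from the gas phase to a conductor-like polarizable continuum model of toluene at B3LYP-D3(BJ)/def2-SVP, in electronic energy, raises the barrier, counted from the reactant at its lowest located minimum, by 1.1 kcal/mol, and going from the gas phase to the SMD (solvation model based on density) continuum model of toluene at B3LYP-D3(BJ)/def2-SVP, in electronic energy, raises the barrier, counted from the reactant at its lowest located minimum, by 1.3 kcal/mol. For the second, going from the gas phase to a conductor-like polarizable continuum model of acetonitrile at B3LYP-D3(BJ)/def2-SVP, in electronic energy, raises the barrier, counted from the reactant at its lowest located minimum, by 2.0 kcal/mol, and going from the gas phase to the SMD (solvation model based on density) continuum model of acetonitrile at B3LYP-D3(BJ)/def2-SVP, in electronic energy, raises the barrier, counted from the reactant at its lowest located minimum, by 2.5 kcal/mol.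

That leaves where the step leads. The step has a reaction energy of -36.1 kcal/mol in electronic energy between the minima at the two ends of the path at ωB97M-V/def2-TZVP//B3LYP-D3(BJ)/def2-SVP in the gas phase. It also has a reaction energy of -32.3 kcal/mol in electronic energy between the minima at the two ends of the path at B3LYP-D3(BJ)/def2-SVP in the gas phase. The products reach a reaction energy of -36.9 kcal/mol in electronic energy between the separate, relaxed molecules of the two sides at ωB97M-V/def2-TZVP//B3LYP-D3(BJ)/def2-SVP in the gas phase. The blind forecast of -44.0 kcal/mol for the reaction energy in electronic energy between the separate, relaxed molecules of the two sides at ωB97M-V/def2-TZVP//B3LYP-D3(BJ)/def2-SVP in the gas phase was 7.1 kcal/mol too low.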